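Around the reacting atoms the groups can be read straight from the drawing: `C[C:7](=[O:2])[SiH:9](C)C>>C[C:7][O:2][SiH:9](C)C`. On the left side C7 is a carbonyl carbon with a methyl group on it, double-bonded to O2 and singly bonded to Si9, and Si9 carries one hydrogen and two methyl groups. As drawn, from left to right, this step is a 1,2-shift of silicon from carbon to oxygen in an acylsilane. The reactant `C[C:7](=[O:2])[SiH:9](C)C` and the product `C[C:7][O:2][SiH:9](C)C` are each one neutral molecule, made of the same atoms joined differently. New on the product side is Si9-O2, a bond absent from the reactant. Si9-C7 breaks and is gone from the product. C7-O2 drops to a single bond. As drawn, C7 ends as a carbene carbon with no formal charge, and the product is a siloxycarbene. O2 starts as a terminal carbonyl oxygen and ends as a bridging oxygen with two single bonds. The class is one in which one molecule becomes another; for both reaction energies the reactant side's energy is taken off the product side's: a difference between the reactant and the product, each at its lowest located minimum; energies, geometries and harmonic frequencies alike come from B3LYP-D3(BJ)/def2-SVP, gas phase. In electronic energy the reaction energy is 30.6 kcal/mol, with zero-point energy 29.8 kcal/mol: this step's correction comes to -0.8 kcal/mol. The correction is a change in zero-point energy, the energy that every vibration keeps even at absolute zero: no molecule is gained or lost here, so the correction reflects stiffer or softer vibrations, not more or fewer of them. Taking every class together, over 14,077 computed steps in which one molecule becomes another, none larger than 26 non-hydrogen atoms, the median of the corrections is 0.0 kcal/mol and four in five fall between -0.9 kcal/mol and +1.8 kcal/mol; for any such step of a class not counted here the electronic reaction energy stands as the estimate; margin 1.8 kcal/mol. -0.7 kcal/mol is the median correction of 105 counted steps of this one class; four in five of them lie from -0.9 kcal/mol to -0.3 kcal/mol; this step lies inside that range. The class's rule gives a further step's reaction energy with zero-point energy as its electronic reaction energy less 0.7 kcal/mol, give or take 0.4 kcal/mol, as far as that range reaches from the median; both margins are on the correction between the two kinds of energy, neither on the level's own error. This step by the coarser rule: 30.6 kcal/mol unchanged, against 29.8 kcal/mol from the calculation, a gap of 0.8 kcal/mol, inside that rule's margin of 1.8 kcal/mol. By the class's median, 30.6 kcal/mol less 0.7 kcal/mol, the estimate for this step is 29.9 kcal/mol: a gap of 0.1 kcal/mol to the computed 29.8 kcal/mol, inside the class's margin of 0.4 kcal/mol; on this step the class's rule is the closer of the two.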